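Two bonds have to be made and two broken in `[BH3-:7][NH3+:5].C1CC1[C:9](C1CC1)=[O:8]>>[BH2:7][NH2:5].C1CC1[CH:9](C1CC1)[OH:8]`: B7-H7 breaks and H7-C9 forms, which carries H7 from B7 to C9; H5-N5 breaks and H5-O8 forms, which carries H5 from N5 to O8. The molecule that gives up both hydrogens is ammonia borane. B7 and N5 are joined by a single bond, with three hydrogens on B7 and three on N5, a formal negative charge on B7 and a formal positive charge on N5. The molecule that takes up the hydrogens is dicyclopropyl ketone. Its carbonyl carbon C9 is double-bonded to O8 and carries two cyclopropyl groups, and neither C9 nor O8 bears a hydrogen at the start. Each cyclopropyl group is a ring of three carbon atoms. In the alcohol that forms, dicyclopropylmethanol, C9 now bears the former H7 and O8 now bears the former H5, and C9-O8 drops to a single bond. In the aminoborane that forms, B7 and N5 bear two hydrogens each and carry no formal charge.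

This reaction's class has a card (the numbers of one class's reactions, counted together), which rests on 41 reactions of our own computing; each is, as drawn, a transfer of two hydrogens from an amine borane to a carbonyl group; without exception they pair ammonia borane with an aldehyde whose formyl group stands on a saturated carbon, or a ketone, or an amine borane with formaldehyde, an aldehyde whose formyl group stands on a saturated carbon, or a ketone; in all they have 8 to 11 non-hydrogen atoms. Electronic energies throughout, at ωB97M-V/def2-TZVP//B3LYP-D3(BJ)/def2-SVP in the gas phase; barriers are measured from the separated molecules. The barriers on the card centre on a median of 3.4 kcal/mol and, for eight of ten, stay between 1.3 kcal/mol and 7.8 kcal/mol. For a member left out, the estimate by the others' median lies 2.3 kcal/mol from its calculated barrier on the mean; it comes within two kcal/mol for 46% of the members. Estimated from the other members alone, this reaction's barrier is 3.4 kcal/mol. The barrier that the calculation finds for this reaction is 9.4 kcal/mol. Held against the range that eight in ten of the card's barriers fill, this barrier lies over its upper end. The estimate missed by 6.0 kcal/mol, too low; that is larger than the card's mean error of 2.3 kcal/mol. At the saddle point, H5-O8 spans 1.31 Å to 1.44 Å over the card's middle eight tenths, is estimated at 1.39 Å and calculated at 1.31 Å; H7-C9 spans 1.37 Å to 1.42 Å over the card's middle eight tenths, is estimated at 1.40 Å and calculated at 1.39 Å; H5-N5 spans 1.11 Å to 1.18 Å over the card's middle eight tenths, is estimated at 1.13 Å and calculated at 1.18 Å; B7-H7 spans 1.35 Å to 1.38 Å over the card's middle eight tenths, is estimated at 1.36 Å and calculated at 1.36 Å.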